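`CC(=O)O/[CH:9]=[CH:3]/[CH:1]=[CH2:2].C[C:6](c1ccccc1)=[S:8]>>CC(=O)O[C@H:9]1[CH:3]=[CH:1][CH2:2][C@:6](C)(c2ccccc2)[S:8]1`

`CC(=O)O/[CH:9]=[CH:3]/[CH:1]=[CH2:2].C[C:6](c1ccco1)=[S:8]>>CC(=O)O[C@H:9]1[CH:3]=[CH:1][CH2:2][C@:6](C)(c2ccco2)[S:8]1`

Read from left to right, both reactions drawn here are of one class: each is a hetero-Diels-Alder reaction of a diene with a thiocarbonyl compound.

The single change between the two structures is the group on C6: the phenyl member has a phenyl ring there, and the 2-furyl member has a 2-furyl ring, a five-membered ring with one oxygen, joined to C6 through the ring carbon next to that oxygen. The rest of the two drawings is alike. The diene in both members is a chain of four carbons, C9, C3, C1 and C2, with an acetoxy group on C9 and a methylene end at C2. In the thiocarbonyl partner, C6 is double-bonded to sulfur S8 and also carries a methyl group.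

In both members two bonds form: C2-C6 joins the methylene end of the diene to the thiocarbonyl carbon, and C9-S8 joins the acetoxy-bearing end to sulfur. C6-S8, C2-C1 and C3-C9 each drop to a single bond, and C1-C3 rises to a double bond. No atoms are lost: each product holds every atom of its two partners. The reacting atoms form a ring of six atoms at the transition state, exo in each member. The changed group sits directly on C6, a reacting atom and one end of the new bond C2-C6.

Each product is a six-membered ring made of S8, C9, C3, C1, C2 and C6, with one ring double bond. Sulfur has C9 on one side, bearing the acetoxy group, and C6 on the other, bearing the methyl group and the phenyl or 2-furyl ring.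

At 1.0 kcal/mol or less a gap counts as too close to call; the kind of energy and the medium stay the same throughout: electronic energy, in the gas phase; the two barriers have the same kind of zero: the separated molecules; one set of geometries, from B3LYP-D3(BJ)/def2-SVP, serves both levels.

At B3LYP-D3(BJ)/def2-SVP one finds a barrier of 6.3 kcal/mol for the phenyl member and of 7.5 kcal/mol for the 2-furyl member; the gap is 1.2 kcal/mol, and the lower barrier is the phenyl member's.

At ωB97M-V/def2-TZVP, the phenyl member has a barrier of 12.2 kcal/mol and the 2-furyl member one of 13.1 kcal/mol, a gap of 0.9 kcal/mol: too close to call.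

From B3LYP-D3(BJ)/def2-SVP to ωB97M-V/def2-TZVP the phenyl member's barrier moves by +5.9 kcal/mol and the 2-furyl member's by +5.6 kcal/mol; the gap between the two, counted as the 2-furyl member's barrier less the phenyl member's, changes from +1.2 kcal/mol to +0.9 kcal/mol, by 0.3 kcal/mol.

With 80 pairs of 107 reactions of this class counted, by size, the median move is 6.3 kcal/mol for a barrier and 0.4 kcal/mol for a gap, and eight gaps of ten move by 0.8 kcal/mol or less; of the 57 pairs with a called gap at B3LYP-D3(BJ)/def2-SVP the order is the same at ωB97M-V/def2-TZVP for 50, the other way round for none and too close to call for 7; this pair is among those counted.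

If a further pair of this class is in question, what the gap is at B3LYP-D3(BJ)/def2-SVP serves as the estimate at ωB97M-V/def2-TZVP, and eight of ten stay within 0.8 kcal/mol of that; a single barrier is another matter: its median move, 6.3 kcal/mol, is at least twice the gap's, 0.4 kcal/mol; none of these numbers says how accurate either level is.

This pair's gap moves by 0.3 kcal/mol, within the allowance of 0.8 kcal/mol; the pair's order, called at B3LYP-D3(BJ)/def2-SVP, comes too close to call at ωB97M-V/def2-TZVP.

How often such an estimate holds was counted on some computed cases of the class; for further cases it may hold less often.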